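The ketene `O=[C:6]=[CH:2]Br` has a hydrogen and a bromine on its terminal carbon C2, while its central carbon C6 carries only the double bonds to C2 and to the ketene oxygen. The aldehyde `C[Si](C)(C)OC[CH:3]=[O:8]` has a hydrogen on its carbonyl carbon C3, and its one carbon substituent there is a methylene group. That methylene group bears an oxygen, which is joined to a silicon with three methyl groups, so the aldehyde carries a trimethylsilyl ether two bonds from C3. The reaction as drawn is `O=[C:6]=[CH:2]Br.C[Si](C)(C)OC[CH:3]=[O:8]>>C[Si](C)(C)OC[C@H:3]1[C@H:2](Br)[C:6](=O)[O:8]1`. As drawn, from left to right, this step is a [2+2] cycloaddition of a ketene with a carbonyl compound to a beta-lactone. Two new bonds join the molecules. C2-C3 forms between the bromine-bearing ketene carbon and the aldehyde carbon, and C6-O8 forms between the central ketene carbon and the aldehyde oxygen. Within the ketene, C2-C6 drops to a single bond; within the aldehyde, C3-O8 drops to a single bond. The ketene oxygen stays doubly bonded to C6, and the silyl ether takes part in none of the drawn bond changes. The product has a new four-membered ring, running C3, C2, C6, O8 and closing back to C3. In it, C2 bears hydrogen and bromine, C3 bears hydrogen and the silyl ether side chain, and C6 is a carbonyl carbon bonded to O8. The product is drawn as one stereoisomer, with a defined configuration at both C2 and C3. Electronic energies in the gas phase, barriers from the separated molecules; both levels on geometries from B3LYP-D3(BJ)/def2-SVP. -6.6 kcal/mol: by so much this step's barrier moves from B3LYP/def2-SVP, 18.3 kcal/mol, to B3LYP-D3(BJ)/def2-SVP, 11.7 kcal/mol. Over 357 steps of the class, computed alike, that change has a median of -5.8 kcal/mol; its middle eight tenths run from -7.6 kcal/mol to -4.4 kcal/mol: this step lies inside that span. Add the class's median to a barrier at B3LYP/def2-SVP: in eight of ten or more of these steps the sum lay within 1.8 kcal/mol of the barrier at B3LYP-D3(BJ)/def2-SVP; on a next step of the class allow for as much. On this step itself 18.3 kcal/mol with the median added gives 12.5 kcal/mol, 0.8 kcal/mol from the 11.7 kcal/mol at B3LYP-D3(BJ)/def2-SVP: within that allowance.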